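What barrier and what transition state belong to the step `C[n:7]1[n:6][n:1][c:2](-c2ccc(C3CCCC3)o2)[n:8]1>>C[N-:7][N+:8]#[C:2]c1ccc(C2CCCC2)o1.[N:6]#[N:1]`?

The forecaster pictured the five-membered ring splitting into dinitrogen and a nitrile imine in one event, with C2-N1 and N7-N6 breaking together.

The step drawn here, read from left to right, is a loss of dinitrogen from a 2,5-disubstituted tetrazole to a nitrile imine.

The ring of `C[n:7]1[n:6][n:1][c:2](-c2ccc(C3CCCC3)o2)[n:8]1` runs from N7 through N6, N1, C2 and N8 back to N7. A methyl group sits on N7, and C2 bears a furan ring, which carries a cyclopentyl group on its other carbon next to oxygen. C2-N1 and N7-N6 are the two ring bonds that break, so N6 and N1 leave the ring as a pair. That pair is `N#N`, and N7, N8 and C2 stay joined in `C[N-][N+]#Cc1ccc(C2CCCC2)o1`.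

The forecaster reasoned that no bond would form between fragments and that all the work would lie in stretching two ring bonds. It reasoned that the new triple bond of dinitrogen should repay this work, along with conjugation of the new unit with the furan ring. The forecaster expected the methyl group to help mildly by donating into the nitrogen end. The furan ring should also help by lowering the energy of a transition state that would already look like the dipole. The forecaster judged the cyclopentyl group too remote to do more than donate weakly. The forecaster concluded that the cost of opening the ring would still set the height of the barrier.

For the geometry, the forecaster reasoned that C2-N1 would stretch further than N7-N6 because it would be the weaker bond (a mistaken premise, as an N-N bond is generally weaker than a comparable C-N bond) and its carbon would have to rehybridize. The forecaster argued that both bonds should be well past their equilibrium lengths with dinitrogen still unfinished, and it judged the transition state to be central.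

Now the calculated answer, beginning with its terms: unless something else is named, an energy here is a free energy (low modes after Grimme, 1 M) at ωB97M-V/def2-TZVP on geometries from B3LYP-D3(BJ)/def2-SVP in the gas phase, and a barrier is counted from the reactant at its lowest located minimum.

Across the whole step the calculation gives a 9.7 kcal/mol reaction energy in free energy (low modes after Grimme, 1 M) between the separate, relaxed molecules of the two sides at ωB97M-V/def2-TZVP//B3LYP-D3(BJ)/def2-SVP in the gas phase.

The climb itself comes out as a barrier of 46.1 kcal/mol in free energy (low modes after Grimme, 1 M) above the reactant at its lowest located minimum at ωB97M-V/def2-TZVP//B3LYP-D3(BJ)/def2-SVP in the gas phase.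

The blind forecast of 37.0 kcal/mol for the barrier in free energy (low modes after Grimme, 1 M) above the reactant at its lowest located minimum at ωB97M-V/def2-TZVP//B3LYP-D3(BJ)/def2-SVP in the gas phase was 9.1 kcal/mol too low.

Along the path the bonds change in one stage.

The next question is the stretch of each breaking bond. The ring starts with a C2-N1 distance of 1.36 Å at the reactant end of the path, and the optimised structure of the saddle point has a C2-N1 distance of 1.81 Å at the transition state.

The forecast of 2.15 Å for C2-N1 was 0.34 Å too long.

The second breaking bond starts from an N7-N6 distance of 1.33 Å at the reactant end of the path and comes to an N7-N6 distance of 2.08 Å at the transition state.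

The forecast of 1.95 Å for N7-N6 was 0.13 Å too short, which counts as a hit.

Turning from lengths to the electrons, the charges are IAO charges and the bond orders are of Wiberg's kind, in the IAO basis, at B3LYP-D3(BJ)/def2-SVP.

The breaking bonds stand at C2-N1 with a bond order of 0.53 at the transition state and N7-N6 with a bond order of 0.38. Alongside them stand C2-N8 with a bond order of 1.82, N6-N1 with a bond order of 2.47 and N8-N7 with a bond order of 1.42.

The charges on the departing pair are the next thing to read. The atom bonded to carbon in the ring appears as N1 with a charge of -0.22 e at the reactant end of the path, set beside N1 with a charge of -0.07 e at the transition state. Its partner appears as N6 with a charge of -0.10 e at the reactant end of the path, set beside N6 with a charge of -0.06 e at the transition state.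

What remains is the place of the saddle point on the way from ring to fragments. C2-N1 has covered 60% of the way to its product bond order, and N7-N6 has covered 71% of the way to its product bond order.

The two breaking bonds have made 66% of their change in bond order on average.

The blind forecast that the transition state would be central does not hold: the saddle point is late.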